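Five atoms make up the ring in which the bonds change in `CC(C)[N:8]=[N+:1]=[N-:4].COC[C:3]#[CH:2]>>COC[c:3]1[n:8](C(C)C)[n:1][n:4][cH:2]1`: N8, N1 and N4 come from one partner, C3 and C2 from the other. As drawn, from left to right, this step is a 1,3-dipolar cycloaddition of an azide to an alkyne. Two bonds form, N8-C3 and N4-C2. N8 carries the isopropyl group and C3 the methoxymethyl group, so the two substituents end up on neighbouring ring atoms.

That much can be read off the drawing. What has to be known before anyone quotes "the barrier" of this step? From which starting point is the climb counted? Which level of theory prices it? How many different numbers can one saddle point carry? Energies are given in electronic energy at ωB97M-V/def2-TZVP//B3LYP-D3(BJ)/def2-SVP in the gas phase and a barrier is counted from the separated molecules, unless something else is named.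

How high, then, is the climb from the separated molecules? The calculation finds a barrier that comes to 17.1 kcal/mol in electronic energy above the separated molecules at ωB97M-V/def2-TZVP//B3LYP-D3(BJ)/def2-SVP in the gas phase.

Does the count have to start there? The two partners also form a complex, and a sceptic asks what happens when the zero is moved to it. Counted anew, the saddle point stands at a barrier that comes to 22.2 kcal/mol in electronic energy above the complex of the two partners at ωB97M-V/def2-TZVP//B3LYP-D3(BJ)/def2-SVP in the gas phase. How far apart do the two zeros lie where the geometries were optimised? Counted from the complex of the two partners the barrier in electronic energy at B3LYP-D3(BJ)/def2-SVP in the gas phase is 7.6 kcal/mol higher than counted from the separated molecules. The depth of the complex is no sharp number here: in a double-zeta basis close partners borrow each other's basis functions, and that lowers both the complex and the transition state by a few kcal/mol against the separated molecules.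

Now keep the geometries and change only the method that prices them. What becomes of the count from the separated molecules? In the calculation, the barrier in electronic energy above the separated molecules in the gas phase, always with the saddle point and the minima on both sides as optimised at B3LYP-D3(BJ)/def2-SVP, comes to 10.2 kcal/mol at B3LYP-D3(BJ)/def2-SVP, 17.0 kcal/mol at M06-2X/6-311+G(d,p), 19.8 kcal/mol at M06-2X/def2-TZVP, 14.1 kcal/mol at ωB97X-D/def2-SVP and 17.1 kcal/mol at ωB97M-V/def2-TZVP.

Each comparison with the geometry's own level has to be taken on its own. For the first, going from B3LYP-D3(BJ)/def2-SVP to ωB97X-D/def2-SVP//B3LYP-D3(BJ)/def2-SVP, in electronic energy in the gas phase, raises the barrier, counted from the separated molecules, by 3.9 kcal/mol. For the second, going from B3LYP-D3(BJ)/def2-SVP to M06-2X/6-311+G(d,p)//B3LYP-D3(BJ)/def2-SVP, in electronic energy in the gas phase, raises the barrier, counted from the separated molecules, by 6.8 kcal/mol. For the third, going from B3LYP-D3(BJ)/def2-SVP to M06-2X/def2-TZVP//B3LYP-D3(BJ)/def2-SVP, in electronic energy in the gas phase, raises the barrier, counted from the separated molecules, by 9.6 kcal/mol.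

One question is left: where does the step lead? It leads to the ring of `COC[c:3]1[cH:2][n:4][n:1][n:8]1C(C)C`, closed at N8-C3 and N4-C2, and that end of the path needs its own number. The step has a reaction energy that comes to -70.4 kcal/mol in electronic energy between the minima at the two ends of the path at B3LYP-D3(BJ)/def2-SVP in the gas phase. The step shows a reaction energy that comes to -72.0 kcal/mol in electronic energy between the minima at the two ends of the path at ωB97M-V/def2-TZVP//B3LYP-D3(BJ)/def2-SVP in the gas phase.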